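Exam question: which bonds change, how long is the forming bond at the saddle point, and how high is the barrier in `c1(C(F)(F)F)ccc(cc1)[C@H]1N(/C(=N\OC(=O)[CH:9]=[CH2:7])C)N=C(C1)c1ccc(cc1Cl)Cl.[C:8](C)(C)C>>C(F)(F)(c1ccc([C@H]2N(N=C(c3ccc(cc3Cl)Cl)C2)/C(=N\OC(=O)[CH:9][CH2:7][C:8](C)(C)C)C)cc1)F`?

C7 is the methylene end of the alkene and carries two hydrogens. Its neighbour C9 carries one hydrogen and the carbonyl group, and the oxygen beside that carbonyl is bonded to a nitrogen. C8 is the radical carbon of the tert-butyl radical and bears three methyl groups. One bond forms, C7-C8, and C7-C9 turns into a single bond. In the product the unpaired electron is drawn on C9. The change drawn is an attack of a carbon radical at the methylene carbon of an alkene that bears a carbonyl group.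

From the structures one would expect a strongly nucleophilic radical to meet an electron-poor alkene. Polar charge transfer from radical to alkene should therefore lower the barrier. The forecaster reasoned that a carbon-carbon sigma bond replacing a pi bond made the step clearly exothermic, so the transition state should be early. Tightening the two associated partners into an ordered transition state should add some free energy to the electronic barrier. An early transition state should keep the forming bond well beyond its product length, and the methyl groups on C8 should hold the partners slightly further apart.

For the forming bond, the computation gives C7-C8 measuring 2.32 Å at the saddle point and C7-C8 at 1.55 Å at the path's product end. The blind guess of 2.33 Å for C7-C8 at the transition state proved 0.01 Å too long. The alkene bond shows C7-C9 measuring 1.32 Å in the path's first minimum, C7-C9 at 1.35 Å at the saddle and C7-C9 at 1.48 Å at the path's end.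

On the energies, gas-phase free energy (Grimme's treatment of low modes, at 298 K and 1 atm) is meant, counted from the two partners' complex. The energies and geometries were taken from OrbMol v2, which is a neural network potential. This step has a barrier of 3.8 kcal/mol. The blind guess of 7.0 kcal/mol for the barrier turned out 3.2 kcal/mol too high. Next comes a reaction energy of -20.8 kcal/mol between the minima at either end. Only one starting conformer and arrangement of the partners was followed. The potential was built to copy ωB97M-V with def2-TZVPD.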